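The forecaster saw the drawn structures, the bonds that change, the level, the medium and the question asked. It saw no number from the calculation. I start from the same place, with the drawing: `CC(=O)N[c:3]1o[cH:5][cH:2][cH:1]1.FC(F)C[CH:4]=[O:9]>>CC(=O)N[C@:3]12O[C@H:5]([CH:2]=[CH:1]1)[O:9][C@@H:4]2CC(F)F`.

The step drawn here, read from left to right, is a hetero-Diels-Alder reaction of a diene with a heterodienophile.

Partner A is `CC(=O)N[c:3]1[cH:1][cH:2][cH:5]o1`, which bears C1, C2, C3 and C5, and partner B is `[O:9]=[CH:4]CC(F)F`, which bears C4 and O9.

Now I read the atoms. The ring of partner A has five atoms: C3, C1, C2, C5 and the ring oxygen. C3 carries the nitrogen of the acetamido group. C4 is the aldehyde carbon and O9 is its oxygen. C4 also bears a methylene end, and that leads on to a difluoromethyl group. Two bonds form: C3-C4 and C5-O9. C4-O9 drops to a single bond. C3-C1 and C2-C5 each drop to a single bond, and C1-C2 rises to a double bond. The ring oxygen stays on C3 and C5, so it ends up as a bridge. That is my map of the drawing, and I keep it.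

Next comes the forecaster's line of thought. The forecaster reasoned that the acetamido group pushed electron density into the furan ring. The forecaster reasoned that the difluoromethyl group made C4 the natural electrophilic end. The forecaster argued that the furan ring would give up its special stabilisation. It reasoned that joining two molecules into one would cost entropy. The forecaster guessed its barrier by weighing these costs against that activation. The forecaster expected C3-C4 to be the bond further along at the saddle point. C5-O9 was expected to stay long. The forecaster reasoned that the lone pair of O9 would engage only once C3-C4 was well formed. The forecaster concluded that one advanced bond and one weak bond would make the transition state central.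

I turn to the calculation now. The transition state is endo, and its reacting atoms form a ring of six atoms. It carries a single imaginary frequency of 549i cm-1. The path has a single stage.

Geometry comes next, one bond at a time. The optimised structure has C3-C4 measuring 1.92 Å at the transition state. The forecast of 2.10 Å for C3-C4 is 0.18 Å longer than the calculated value.

Now the oxygen end of the new ring, where I find C5-O9 measuring 1.95 Å. The forecast of 2.40 Å for C5-O9 is 0.45 Å longer than the calculated value.

For scale, I note C3-C4 measuring 1.59 Å at the product end of the path and C5-O9 measuring 1.45 Å. The motion at the saddle point involves both bonds: C3-C4 makes up 58% of the stretching of the two forming bonds in the imaginary mode, and C5-O9 makes up 42% of the stretching of the two forming bonds in the imaginary mode.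

Lengths are settled, so I move to bond orders. Bond orders are Wiberg bond orders in the IAO basis and charges are IAO charges. At the saddle point I find a C3-C4 bond order of 0.54 at the transition state and a C5-O9 bond order of 0.41. C3-C4 stands at 60% of its change in bond order, and C5-O9 stands at 45% of its change in bond order. On average the two forming bonds stand at 52% of their change in bond order. The pair comes with a synchronicity of 0.86 at the transition state.

On the position of the saddle point along the path, the blind forecast that the transition state would be central holds: this is a central transition state.

The old ring of partner A is next. There I find a C1-C2 bond order of 1.62 at the transition state, a C3-C1 bond order of 1.16 and a C2-C5 bond order of 1.23. The carbonyl of partner B shows a C4-O9 bond order of 1.34.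

Then I check the charges, each atom beside its own starting value. I set a charge of 0.02 e on C5 at the reactant end of the path next to a charge of 0.18 e on C5 at the transition state. I do the same for the carbonyl oxygen, with a charge of -0.38 e on O9 at the reactant end of the path and a charge of -0.47 e on O9 at the transition state. Between the molecules, partner A has given up 0.29 e of charge at the transition state, and partner B has taken up 0.29 e of charge at the transition state.

Now the energies. Unless something else is named, barriers are counted from the separated molecules and given in free energy (low modes after Grimme, 1 atm), in the gas phase, at B3LYP-D3(BJ)/def2-SVP.

Which frontier pair has the narrower gap? The gap from the HOMO of partner A to the LUMO of partner B, 5.2 eV, is smaller than the gap from the HOMO of partner B to the LUMO of partner A, 7.2 eV.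

What does the climb cost each partner? The 33.1 kcal/mol of electronic energy to distort partner A, the 22.2 kcal/mol of electronic energy to distort partner B and the electronic interaction energy of -32.3 kcal/mol between them add up to the barrier of 23.0 kcal/mol in electronic energy above the separated molecules at B3LYP-D3(BJ)/def2-SVP in the gas phase.

The step ends with a reaction energy of 21.8 kcal/mol in free energy (low modes after Grimme, 1 atm) between the separate, relaxed molecules of the two sides at B3LYP-D3(BJ)/def2-SVP in the gas phase.

One number remains, and I commit to it: the step has a barrier that comes to 40.1 kcal/mol in free energy (low modes after Grimme, 1 atm) above the separated molecules at B3LYP-D3(BJ)/def2-SVP in the gas phase. The blind forecast of 28.0 kcal/mol for the barrier in free energy (low modes after Grimme, 1 atm) above the separated molecules at B3LYP-D3(BJ)/def2-SVP in the gas phase lies 12.1 kcal/mol under the calculated value.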